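The 2-fluorophenyl member: `Fc1ccccc1[C:2]#[N+:7][S-:5].N#CC[CH:8]=[CH2:9]>>N#CC[C@@H:8]1[S:5][N:7]=[C:2](c2ccccc2F)[CH2:9]1`. The 4-chlorophenyl member: `Clc1ccc([C:2]#[N+:7][S-:5])cc1.N#CC[CH:8]=[CH2:9]>>N#CC[C@H:8]1[S:5][N:7]=[C:2](c2ccc(Cl)cc2)[CH2:9]1`.

The two reactions drawn here belong to one class: read from left to right, each is a 1,3-dipolar cycloaddition of a nitrile sulfide to an alkene.

Common to the 2-fluorophenyl member and the 4-chlorophenyl member are the alkene partner and the reacting atoms. In each, the nitrile sulfide is an aryl-bearing chain of three atoms, C2, N7 and S5, drawn with a triple bond between C2 and N7, a formal positive charge on N7 and a formal negative charge on S5. The alkene is a terminal one: C9 is its methylene end, and C8 carries a cyanomethyl group. Two bonds form, C2-C9 and S5-C8, and none breaks as drawn. C9-C8 drops to a single bond, and the link between C2 and N7, triple in the reactant, is drawn double in the product. The cyano group stands apart from the reacting atoms and is drawn unchanged.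

The one group that is changed is the aryl group on C2, an atom that gains a bond. In the 2-fluorophenyl member, a fluorine stands on the ring carbon next to the one bound to C2; in the 4-chlorophenyl member, a chlorine stands on the ring carbon opposite that one. Neither halogen stands on a reacting atom.

Each product holds a five-membered ring of sulfur, nitrogen and three carbons, with sulfur and nitrogen bonded to each other. Neither product carries a formal charge. C9 is now a ring methylene between C2 and C8, and C8 bears S5 and the cyanomethyl group.

One set of geometries, from B3LYP-D3(BJ)/def2-SVP, serves both levels; gaps of 1.0 kcal/mol or less are left uncalled; either member's barrier starts from the separated molecules; the barriers are told in electronic energy, in the gas phase.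

The barriers at B3LYP-D3(BJ)/def2-SVP are 4.9 kcal/mol for the 2-fluorophenyl member and 3.3 kcal/mol for the 4-chlorophenyl member; the gap is 1.6 kcal/mol, and the lower barrier is the 4-chlorophenyl member's.

At B3LYP-D3(BJ)/def2-TZVP, the 2-fluorophenyl member has a barrier of 7.1 kcal/mol and the 4-chlorophenyl member one of 5.8 kcal/mol; the 4-chlorophenyl member's is the lower by 1.3 kcal/mol.

The change from B3LYP-D3(BJ)/def2-SVP to B3LYP-D3(BJ)/def2-TZVP moves the 2-fluorophenyl member's barrier by +2.2 kcal/mol and the 4-chlorophenyl member's by +2.5 kcal/mol: the gap (the 4-chlorophenyl member's barrier less the 2-fluorophenyl member's) goes from -1.6 kcal/mol to -1.3 kcal/mol and so moves by 0.3 kcal/mol.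

With 522 pairs of 364 reactions of this class counted, barriers move by 2.7 kcal/mol in the median, gaps by 0.4 kcal/mol, each taken without its sign; in eight of ten pairs the gap moves by 0.8 kcal/mol at most; counted over the 284 pairs whose gap is called at B3LYP-D3(BJ)/def2-SVP: the same order at B3LYP-D3(BJ)/def2-TZVP in 254, the other order in none, too close to call in 30; this pair is one of those counted.

Turning to a further pair of the class, the gap at B3LYP-D3(BJ)/def2-SVP carries over to B3LYP-D3(BJ)/def2-TZVP as it is, within 0.8 kcal/mol in eight cases of ten; the barriers themselves move at least twice as far: 2.7 kcal/mol in the median against 0.4 kcal/mol; what is counted is how the change of level carries through a pair, not the error of either level.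

With 0.3 kcal/mol, the move of this pair's gap lies within the 0.8 kcal/mol that eight of ten keep; the 4-chlorophenyl member has the lower barrier at B3LYP-D3(BJ)/def2-SVP and at B3LYP-D3(BJ)/def2-TZVP alike: the order holds.

How often such an estimate holds was counted on some computed cases of the class; for further cases it may hold less often.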